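`CC1(C)C[C@@H:5]2[CH:2]=[N:6][C@H:3]1[N:7]=[N:1]2>>CC1(C)C[CH:5]=[CH:2][N:6]=[CH:3]1.[N:1]#[N:7]`

`C[C@]1([N+](=O)[O-])C[C@H:5]2[CH:2]=[N:6][C@@H:3]1[N:7]=[N:1]2>>C[C@]1([N+](=O)[O-])C[CH:5]=[CH:2][N:6]=[CH:3]1.[N:1]#[N:7]`

The pair shown is made of two reactions of a single class: each time, from left to right as drawn, a retro-Diels-Alder loss of dinitrogen from the bridged adduct of an azine and an alkene or allene.

Same in both the methyl member and the nitro member: the reacting core and its labels. On the left-hand side stands one bridged molecule with C5 and C3 as bridgeheads and three two-atom bridges between them: C2 double-bonded to N6, N1 double-bonded to N7, and an unlabelled bridge of two carbons. On the right-hand side stand two molecules: dinitrogen, made of N1 and N7, and a six-membered ring with N6 as its one nitrogen. Gone on the right-hand side are C5-N1 and N7-C3, so two bonds break. No pair of atoms is newly joined. C5-C2 rises to a double bond, C3-N6 rises to a double bond, N1-N7 rises to a triple bond, and N6-C2 drops to a single bond.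

The changed group sits in the unlabelled bridge, which has a methylene carbon bonded to C5 and a second carbon bonded to C3. In the methyl member that second carbon carries two methyl groups. In the nitro member one of these is a nitro group. On the left-hand side the group is next to C3, on a carbon that is itself outside the bond changes, with the methylene carbon between that carbon and C5. On the right-hand side it stays on that ring carbon, next to C3, which now has its double bond to N6.

Reactants and products keep their gas-phase structures, and the solvent model is applied to these in a single-point calculation; for both members the reaction energy is taken between the separate, relaxed molecules of the two sides, right-hand side less left-hand side; the level B3LYP-D3(BJ)/def2-SVP and electronic energy are common to the four reaction energies; reaction energies are ranked with their signs, the more negative being the lower, and not ranked at 1.0 kcal/mol or less apart.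

The methyl member's reaction energy in the gas phase amounts to -30.3 kcal/mol, the nitro member's to -31.4 kcal/mol; the two differ by 1.1 kcal/mol, with the nitro member the lower.

In a conductor-like polarizable continuum model of acetonitrile the reaction energy of the methyl member is -27.6 kcal/mol and that of the nitro member -28.8 kcal/mol: a difference of 1.2 kcal/mol, and the nitro member lies lower.

The difference, the nitro member's reaction energy less the methyl member's, is itself a reaction energy: that of a formal exchange, the nitro member's reaction run forwards and the methyl member's run backwards.

As the medium changes, the methyl member's reaction energy shifts by +2.7 kcal/mol, the nitro member's by +2.6 kcal/mol; the difference between the two changes by 0.1 kcal/mol, from -1.1 kcal/mol to -1.2 kcal/mol.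

Within the class (416 counted pairs from 385 reactions), by size, reaction energies shift by 2.4 kcal/mol in the median and differences change by 0.3 kcal/mol; eight in ten differences change by no more than 0.7 kcal/mol; a lower member is named in the gas phase in 191 pairs; in the conductor-like model of acetonitrile that member stays lower in 157, gives way in none, and the call is too close in 34; the pairs counted for the class include this pair.

Looking ahead to the next pair of this class, the difference in the gas phase is kept as the estimate in the conductor-like model of acetonitrile, with 0.7 kcal/mol either way covering eight cases out of ten; of the 191 ranked pairs the ranking survives in 157; for a single reaction energy the median shift is 2.4 kcal/mol: at least twice a difference's 0.3 kcal/mol; whether the continuum model is right in itself, these counts do not say.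

In this pair the difference changes by 0.1 kcal/mol, within the rule's 0.7 kcal/mol; and the nitro member keeps the lower reaction energy from the gas phase to the conductor-like model of acetonitrile.

How often such an estimate holds was counted on some computed cases of the class; for further cases it may hold less often.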